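`C=N[c:5]1o[n:9][cH:1][cH:7]1`

Bonds made and broken in this step: C5-N9 forms, and that is the one new bond; none is marked as breaking. Going from `C=N[c:5]1o[n:9][cH:1][cH:7]1` to `C=N[C:5]12O[N:9]1[CH:1]=[CH:7]2`, the other changes are changes of order. C5-C7 drops to a single bond, C1-C7 rises to a double bond, and C1-N9 drops to a single bond.

Reading the drawings. The reactant `C=N[c:5]1[cH:7][cH:1][n:9]o1` is a five-membered ring holding one oxygen and one nitrogen next to each other, and the exocyclic nitrogen that carries the methylene end is attached at C5. C5 is also bonded to the ring oxygen, and that oxygen is bonded to N9. Joining C5 to N9 therefore cuts across the ring. In the product `C=N[C:5]12[CH:7]=[CH:1][N:9]1O2` the atoms C5, the oxygen and N9 make up one small ring, and C5, C7, C1 and N9 make up a second ring that shares the new bond with it. C5 ends up with four single bonds in the drawing, and the imine side chain is carried along untouched.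

At the saddle point the atoms being joined, C5 and N9, form a ring of three atoms with the spectator oxygen. Saddle point and the minima on both sides were optimised at B3LYP-D3(BJ)/def2-SVP, gas phase; every other level below is a single point on those geometries.

Questions for myself before any value goes in. How high is the climb for this ring closure? How much does the barrier move when the level is changed while the geometries stay put? Which way does each change go?

Convention for these notes: unless something else is named, an energy here is an electronic energy at B3LYP-D3(BJ)/def2-SVP in the gas phase, and a barrier is counted from the minimum at the reactant end of the path.

Shifts come ahead of the absolute values, taken in the order of the level names. Starting with the level that has the same basis set: in electronic energy in the gas phase, the change from B3LYP-D3(BJ)/def2-SVP to B3LYP/def2-SVP//B3LYP-D3(BJ)/def2-SVP moves the barrier, counted from the minimum at the reactant end of the path, by 0.0 kcal/mol, which counts as about the same. Next level in the row: in electronic energy in the gas phase, the change from B3LYP-D3(BJ)/def2-SVP to M06-2X/def2-TZVP//B3LYP-D3(BJ)/def2-SVP lowers the barrier, counted from the minimum at the reactant end of the path, by 1.9 kcal/mol. And for the remaining one: in electronic energy in the gas phase, the change from B3LYP-D3(BJ)/def2-SVP to ωB97M-V/def2-TZVP//B3LYP-D3(BJ)/def2-SVP lowers the barrier, counted from the minimum at the reactant end of the path, by 4.5 kcal/mol.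

Now the barriers themselves, same order. The geometry's own level gives a 93.1 kcal/mol barrier in electronic energy above the minimum at the reactant end of the path at B3LYP-D3(BJ)/def2-SVP in the gas phase. The single point beside it has a 93.1 kcal/mol barrier in electronic energy above the minimum at the reactant end of the path at B3LYP/def2-SVP//B3LYP-D3(BJ)/def2-SVP in the gas phase. Then comes a 91.1 kcal/mol barrier in electronic energy above the minimum at the reactant end of the path at M06-2X/def2-TZVP//B3LYP-D3(BJ)/def2-SVP in the gas phase. The row closes with an 88.6 kcal/mol barrier in electronic energy above the minimum at the reactant end of the path at ωB97M-V/def2-TZVP//B3LYP-D3(BJ)/def2-SVP in the gas phase.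

Reaction energies, kept apart from the barriers. What does the bicyclic product cost against the starting ring? For the geometry's own level I note a reaction energy of 77.2 kcal/mol in electronic energy between the minima at the two ends of the path at B3LYP-D3(BJ)/def2-SVP in the gas phase. Its neighbour yields a reaction energy of 77.1 kcal/mol in electronic energy between the minima at the two ends of the path at B3LYP/def2-SVP//B3LYP-D3(BJ)/def2-SVP in the gas phase. After that stands a reaction energy of 71.6 kcal/mol in electronic energy between the minima at the two ends of the path at M06-2X/def2-TZVP//B3LYP-D3(BJ)/def2-SVP in the gas phase. The final entry is a reaction energy of 70.2 kcal/mol in electronic energy between the minima at the two ends of the path at ωB97M-V/def2-TZVP//B3LYP-D3(BJ)/def2-SVP in the gas phase.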